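What happens in the step `CC(=O)[N-:1]/[N+:9](C)=[N:8]/C.CC(C)[C:3]#[CH:4]>>CC(=O)[N:1]1[N:9](C)[N:8](C)[CH:4]=[C:3]1C(C)C`, how high is its barrier, and what does its transition state look like?

The forecaster thought that the acetyl group on N1 would draw the nitrogen lone pair into the carbonyl and leave N1 a reluctant nucleophile. As drawn, from left to right, this step is a 1,3-dipolar cycloaddition of an azimine to an alkyne. Partner A is `C/[N:8]=[N+:9](\C)[N-:1]C(C)=O`, which bears N1, N8 and N9, and partner B is `[CH:4]#[C:3]C(C)C`, which bears C3 and C4. In the drawing, N1 carries the acetyl group and the negative charge, the central N9 carries a methyl group and the positive charge, and N8 carries the other methyl group. C3 bears the isopropyl group, and C4 is the terminal carbon with its hydrogen. Two bonds form, N8-C4 and N1-C3, and they close a five-membered ring of N1, N9, N8, C4 and C3.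

The isopropyl group on C3 should add resistance at the N1 end, and N8-C4 should therefore be the shorter of the two forming bonds at the transition state. Both bonds should still be long there. The forecaster reasoned that closing the ring would release much energy, and that this would place the transition state early. The alkyne was thought to be a less reactive dipolarophile than an alkene, and the forecaster judged that the barrier above the pre-reaction complex would reflect this.

In the calculation, the path runs in one stage. The optimised saddle point has N8-C4 measuring 2.09 Å at the transition state. The forecast of 2.15 Å for N8-C4 came out 0.06 Å too long, which counts as a hit. The same structure has N1-C3 measuring 2.30 Å. Concerning this second bond, the forecast of 2.35 Å for N1-C3 came out 0.05 Å too long, which counts as a hit. At the product end, the ring has N8-C4 measuring 1.41 Å at the product end of the path and N1-C3 measuring 1.45 Å.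

By bond order is meant the Wiberg bond order in the IAO basis, by charge the IAO charge, at B3LYP-D3(BJ)/def2-SVP. The two new bonds show an N8-C4 bond order of 0.36 at the transition state and an N1-C3 bond order of 0.25. Within the three nitrogens there remain an N8-N9 bond order of 1.33 and an N9-N1 bond order of 1.25, and between the alkyne carbons there remains a C4-C3 bond order of 2.49. The charge on the nitrogen end goes from -0.28 e on N8 at the reactant end of the path to -0.20 e on N8 at the transition state, and that on the terminal carbon goes from -0.29 e on C4 at the reactant end of the path to -0.23 e on C4 at the transition state. How far have the new bonds come? N8-C4 stands at 33% of its change in bond order, and N1-C3 stands at 25% of its change in bond order. The two forming bonds have made 29% of their change in bond order on average. As to the look of the saddle point, the blind forecast that the transition state would be early holds: this is an early transition state.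

For the frontier orbitals, the gap from the HOMO of partner A to the LUMO of partner B at B3LYP-D3(BJ)/def2-SVP, 7.4 eV, is larger than the gap from the HOMO of partner B to the LUMO of partner A at B3LYP-D3(BJ)/def2-SVP, 5.5 eV.

Now the energies. The level is ωB97M-V/def2-TZVP//B3LYP-D3(BJ)/def2-SVP in the gas phase and the energies are given in electronic energy, unless something else is named; a barrier is counted from the complex of the two partners. Reshaping the two molecules has its price: the electronic distortion energy of partner B at B3LYP-D3(BJ)/def2-SVP in the gas phase, 9.4 kcal/mol, is smaller than that of partner A, 11.6 kcal/mol. Set against this distortion stands an electronic interaction energy of -17.2 kcal/mol between the two distorted partners at the transition state at B3LYP-D3(BJ)/def2-SVP in the gas phase. The whole step comes to a -52.7 kcal/mol reaction energy in electronic energy between the minima at the two ends of the path at ωB97M-V/def2-TZVP//B3LYP-D3(BJ)/def2-SVP in the gas phase. One figure for the climb is a 3.9 kcal/mol barrier in electronic energy above the separated molecules at B3LYP-D3(BJ)/def2-SVP in the gas phase. The figure for the climb from the complex is a 16.8 kcal/mol barrier in electronic energy above the complex of the two partners at ωB97M-V/def2-TZVP//B3LYP-D3(BJ)/def2-SVP in the gas phase, and the blind forecast of 19.0 kcal/mol for the barrier in electronic energy above the complex of the two partners at ωB97M-V/def2-TZVP//B3LYP-D3(BJ)/def2-SVP in the gas phase came out 2.2 kcal/mol too high.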